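In `COc1ccc([C@@H:8]([CH:9]=[CH2:3])[O:4][C:1]#[N:2])cc1>>COc1ccc(/[CH:8]=[CH:9]\[CH2:3][N:2]=[C:1]=[O:4])cc1` the bond to be made is N2-C3 and the bond to be broken is O4-C8. The step drawn here, read from left to right, is a [3,3]-sigmatropic rearrangement of an allylic cyanate or thiocyanate to an isocyanate or isothiocyanate.

The reactant, `[CH2:3]=[CH:9][C@@H:8]([O:4][C:1]#[N:2])c1ccc(OC)cc1`, is an allylic cyanate. Its reacting atoms lie in one open chain that runs C3, C9, C8, O4, C1, N2. C3 is the methylene end of a vinyl group: it bears two hydrogens and has a double bond to C9. C9 bears one hydrogen and is joined to C8 by a single bond. C8 is the stereocentre of the molecule, and it carries one hydrogen, the vinyl group, the oxygen O4 and a para-methoxyphenyl group. O4 links C8 to C1, and C1 has a triple bond to N2, so the cyano group stands on O4. N2 and C3 are the two ends of the chain, and the new bond joins them. The methoxy group stands para to C8 on the benzene ring, outside the list of changing bonds. At the saddle point the reacting atoms form a ring of six atoms.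

The product, `COc1ccc(/[CH:8]=[CH:9]\[CH2:3][N:2]=[C:1]=[O:4])cc1`, is an isocyanate. C9-C3 drops to a single bond, and C8-C9 rises to a double bond. C1-O4 rises to a double bond, and N2-C1 drops from a triple to a double bond. C3 is now a methylene carbon between C9 and the nitrogen N2. C8 bears one hydrogen and the para-methoxyphenyl group and is a stereocentre no more. As drawn, that aryl group and C3 stand on the same side of the C8-C9 double bond.

Counted from the reactant at its lowest located minimum: electronic energies, gas phase, geometries from B3LYP-D3(BJ)/def2-SVP throughout. Between M06-2X/def2-TZVP and ωB97M-V/def2-TZVP this step's barrier moves by -1.6 kcal/mol: from 19.7 kcal/mol to 18.1 kcal/mol. Eight of ten of the 165 steps of its class computed alike show a move between -2.8 kcal/mol and -1.1 kcal/mol, with a median of -2.2 kcal/mol: this step lies inside that span. What to allow for on a next step of this class computed alike: 1.1 kcal/mol around the barrier at M06-2X/def2-TZVP with the class's median added, as in eight of ten or more of these steps. For this step too the sum came within the allowance: 17.5 kcal/mol, 0.6 kcal/mol from its barrier at ωB97M-V/def2-TZVP; taken as it is, the barrier at M06-2X/def2-TZVP misses that at ωB97M-V/def2-TZVP by 1.6 kcal/mol; this step is itself among the 165 steps counted.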